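Which bonds have to be made and broken, named by atom label, in `C[S@@:4](=O)[O:9][CH2:1][C:3]#[C:8]c1ccc(F)cc1>>C[S@@:4](=O)(=[O:9])[C:8](c1ccc(F)cc1)=[C:3]=[CH2:1]`, and what stands at the atoms that carry them?

The step drawn here, read from left to right, is a [2,3] rearrangement of a propargyl sulfinate to an allenyl sulfone.

The bond to be made is C8-S4, and the bond to be broken is C1-O9. In the propargyl sulfinate, S4 carries a methyl group, an oxo oxygen and O9, and O9 is joined to the methylene carbon C1. C1 is bonded to the alkyne carbon C3, and C3 is triple-bonded to C8, which bears a para-fluorophenyl ring. O9-S4 rises to a double bond, so S4 in the allenyl sulfone carries the methyl group, two oxo oxygens and C8. C3-C1 rises to a double bond, and C8-C3, a triple bond in the reactant, is a double bond in the product. The allene chain runs from C8, which bears S4 and the ring, through C3 to C1, a methylene end. At the saddle point the reacting atoms form a ring of five atoms.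

No structure was relaxed in a solvent model: each such model acts on the gas-phase geometries as they are; the level is B3LYP-D3(BJ)/def2-SVP throughout, and the kind of energy is electronic; a barrier is counted from the reactant at its lowest located minimum. This step's barrier is 34.3 kcal/mol in the gas phase and 33.7 kcal/mol in a conductor-like polarizable continuum model of toluene: the change of medium shifts the barrier by -0.6 kcal/mol. In the class as counted, 79 steps, the shift of the barrier has -1.0 kcal/mol as its median and -1.6 kcal/mol to -0.7 kcal/mol as the span of eight in ten; this step is one of the counted; it lies above that span. Where a further step of this class comes in, the barrier in the gas phase less 1.0 kcal/mol serves as the estimate of the one in the conductor-like model of toluene, in most cases within 0.6 kcal/mol, the farthest that the span runs from its median; the margin speaks of the shift alone and leaves open whether the continuum model is right; with 0.6 kcal/mol of margin on 1.0 kcal/mol, eight cases of ten share the sign of the shift, while its size runs from -1.6 kcal/mol to -0.7 kcal/mol. With this step's own numbers the rule reads 34.3 kcal/mol less 1.0 kcal/mol, or 33.3 kcal/mol, and the calculation in the conductor-like model of toluene has 33.7 kcal/mol; the two lie 0.4 kcal/mol apart, inside the margin; without the 1.0 kcal/mol of the rule the gap is 0.6 kcal/mol; the margin goes by the span's longer side, so a step past the end that lies nearer the median may still be inside it.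

How often such an estimate holds was counted on some computed cases of the class; for further cases it may hold less often.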